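`[H]/N=C(\C)N[CH:8]=[O:2]`

What has to happen to the bonds? C8-H8 breaks and O2-H8 forms: the hydrogen of the formyl group leaves its carbon and ends on the neighbouring oxygen. Written out, the step is `[H]/N=C(\C)N[CH:8]=[O:2]>>[H]/N=C(\C)[NH+]=[C-:8][OH:2]`.

The reactant `[H]/N=C(\C)N[CH:8]=[O:2]` carries that formyl group on a nitrogen, which is itself bonded to the carbon bearing the methyl group and the imine nitrogen. In the product `[H]/N=C(\C)[NH+]=[C-:8][OH:2]` O2 holds the hydrogen, C8 is drawn with a negative formal charge and no hydrogen, and the nitrogen next to it is drawn with a positive one. The carbon-oxygen bond C8-O2, drawn double in the reactant, drops to a single bond, and the bond between C8 and its nitrogen, drawn single, rises to a double bond.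

What does the saddle point look like? H8 travels between two atoms that are bonded to each other, so the reacting atoms C8, O2 and H8 form a ring of three atoms there. Apart from the bond between C8 and its nitrogen, nothing else in the molecule is listed among the bonds that change.

How high is the barrier for such a shift, and how far does the answer depend on the level at which it is asked? Before any energy, a sceptic wants the convention fixed: what follows is electronic energy at B3LYP-D3(BJ)/def2-SVP in the gas phase wherever nothing else is named, with each barrier counted from the minimum at the reactant end of the path.

With that settled, the geometry's own level comes up for the climb to the saddle point, for which the calculation finds a 75.9 kcal/mol barrier in electronic energy above the minimum at the reactant end of the path at B3LYP-D3(BJ)/def2-SVP in the gas phase. And where does the product end lie? The same level gives a reaction energy of 38.1 kcal/mol in electronic energy between the minima at the two ends of the path at B3LYP-D3(BJ)/def2-SVP in the gas phase.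

What is the share of the dispersion term in this number? Leaving it out yields a 75.5 kcal/mol barrier in electronic energy above the minimum at the reactant end of the path at B3LYP/def2-SVP//B3LYP-D3(BJ)/def2-SVP in the gas phase. Stated as a shift, at B3LYP-D3(BJ)/def2-SVP, in electronic energy, the D3(BJ) dispersion term moves the barrier, counted from the minimum at the reactant end of the path, by 0.4 kcal/mol, which counts as about the same. For the two ends of the path this level has a reaction energy of 37.7 kcal/mol in electronic energy between the minima at the two ends of the path at B3LYP/def2-SVP//B3LYP-D3(BJ)/def2-SVP in the gas phase.

What does the remaining level say of this saddle point? It returns a 73.5 kcal/mol barrier in electronic energy above the minimum at the reactant end of the path at ωB97M-V/def2-TZVP//B3LYP-D3(BJ)/def2-SVP in the gas phase. Its value for the product end is a reaction energy of 33.8 kcal/mol in electronic energy between the minima at the two ends of the path at ωB97M-V/def2-TZVP//B3LYP-D3(BJ)/def2-SVP in the gas phase. Against the geometry's own level, in electronic energy in the gas phase, the change from B3LYP-D3(BJ)/def2-SVP to ωB97M-V/def2-TZVP//B3LYP-D3(BJ)/def2-SVP lowers the barrier, counted from the minimum at the reactant end of the path, by 2.5 kcal/mol.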